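What do the two reacting bonds look like at the saddle point of this step, and what does that saddle point cost?

The step as drawn: `N(CC)C(=S)Nc1cc(ncn1)-n1cc(C[N:2](CCC[CH2:6][Br:9])CC#C)nc1>>C(C)NC(Nc1cc(-n2cc(nc2)C[N+:2]2(CC#C)CCC[CH2:6]2)ncn1)=S.[Br-:9]`. The step is a ring closure in which an amine drives out bromide from its own chain.

Reading the reactant, N2 carries three carbon arms and has no hydrogen: a methylene bearing the alkyne, a methylene bearing the imidazole ring, and a chain of four carbons whose terminal carbon is C6. C6 is a methylene carbon with Br9 on it. The pyrimidine ring and its thiourea arm hang on the imidazole, several bonds away from N2. The product holds a five-membered ring, and its nitrogen has a positive formal charge and four carbon substituents. Beside it stands a separate bromide anion.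

One bond has to form, N2-C6, and one has to break, C6-Br9. How long are these two at the transition state, and how do they compare with the same bonds on either side?

The reactant has C6-Br9 at 1.96 Å in the path's first minimum. The saddle point shows lengths of 2.02 Å for N2-C6 and 2.52 Å for C6-Br9 in the transition state. In the product the calculation gives N2-C6 at 1.53 Å at the product end.

Next question: how far has each bond changed at the transition state? For this, GFN2-xTB supplied the bond orders, of Wiberg's kind. The computed structure has N2-C6 with a bond order of 0.35 at the transition state, beside C6-Br9 with a bond order of 0.53.

Now, what does this geometry cost? For the energies, counting starts at the starting minimum, with gas-phase electronic energy, unless said otherwise. OrbMol v2 (a neural network potential) provided both geometries and energies. For this closure the calculation comes to a barrier of 24.5 kcal/mol. The barrier is that of a single starting conformer.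

And where does the step come out, with a neutral reactant on one side and a cation beside bromide on the other? The two sides are separated by a reaction energy of -3.4 kcal/mol, from one end of the path to the other, where the products remain together as an ion pair. The potential stands in for ωB97M-V in def2-TZVPD.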